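`CC[C:2](=[O:5])/[CH:1]=[C:6](/C)[O:8][C:3](=O)C1CCC1`

Two bonds have to be settled here: O5-C3 is to be made and O8-C3 is to be broken, in the reaction `CC[C:2](=[O:5])/[CH:1]=[C:6](/C)[O:8][C:3](=O)C1CCC1>>CC/[C:2]([O:5][C:3](=O)C1CCC1)=[CH:1]/[C:6](C)=[O:8]`.

The step drawn here, read from left to right, is a 1,5-shift of an acyl group between the two oxygens of an enol ester of a 1,3-dicarbonyl compound.

What is the reactant? It is an enol ester. C2 is a ketone carbon, double-bonded to O5, and it bears an ethyl group and C1. C1 carries one hydrogen and is double-bonded to C6. C6 bears a methyl group and O8, and O8 is the ester oxygen that joins this chain to C3. Across the C1-C6 double bond, C2 stands cis to O8.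

What is the acyl group that shifts? C3 is its carbonyl carbon. C3 holds its own carbonyl oxygen, which carries no label, and it is joined to a cyclobutane ring, a four-membered ring of carbon atoms.

Which other bonds change? There are four. C2-C1 rises to a double bond, and C6-O8 rises to a double bond. O5-C2 drops to a single bond, and C1-C6 drops to a single bond.

What is new in the product, `CC/[C:2](=[CH:1]/[C:6](C)=[O:8])[O:5][C:3](=O)C1CCC1`? The acyl group now stands on O5, which has become the ester oxygen on C2, beside the ethyl group. C6 is now a ketone carbon, bearing the methyl group and O8.

Are the two sides the same molecule? The two oxygens stand on carbons with different groups, ethyl at C2 and methyl at C6, so reactant and product are two distinct isomers.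

Barriers from the reactant at its lowest located minimum, in electronic energy, in the gas phase, on geometries optimised at B3LYP-D3(BJ)/def2-SVP.

This step's barrier reads 12.4 kcal/mol at B3LYP/def2-SVP and 13.0 kcal/mol at B3LYP-D3(BJ)/def2-SVP, a move by +0.6 kcal/mol.

Its class, 160 steps computed alike, has a median of -0.1 kcal/mol for that change, with eight of ten from -1.7 kcal/mol to +0.3 kcal/mol: this step lies over the upper end of that span.

The class's median move, -0.1 kcal/mol, is small: what counts on a next step of this class computed alike is the allowance: the barrier at B3LYP/def2-SVP with the median added came within 1.6 kcal/mol of the barrier at B3LYP-D3(BJ)/def2-SVP in eight of ten or more of these steps.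

Held against this step: the sum, 12.3 kcal/mol, lies 0.7 kcal/mol from the barrier at B3LYP-D3(BJ)/def2-SVP, 13.0 kcal/mol: inside the allowance.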